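`C[C@:2]1(CO)[O:4][CH2:7]1`

Question: which bonds change in this step of a substituted epoxide, and what barrier does the step have? Methyl and hydroxymethyl groups sit on C2 in the reaction `C[C@:2]1(CO)[O:4][CH2:7]1>>C[C@H:2](CO)[O+:4]=[CH-:7]`, and C7, the ring atom next to it, bears two hydrogens, H7 among them. Steps of two public data sets, computed anew, with the same pattern of forming, breaking and order-changing bonds between the same elements make up its class. The reactant is an epoxide, a three-membered ring of C2, O4 and C7. C2 bears no hydrogen: its four neighbours are O4, C7, the methyl carbon and the methylene carbon of the hydroxymethyl group. C2 is a stereocentre as drawn, and the hydroxyl oxygen stands outside the ring, one carbon away from it. O4 is bonded to the two ring carbons and to nothing else. C7 is a methylene carbon whose only substituents are its two hydrogens. No atom of the reactant bears a formal charge. In this step two bonds break, C7-H7 and C2-C7, and one forms, C2-H7. H7 leaves C7 and ends on C2, and the loss of C2-C7 opens the ring. C7-O4 rises to a double bond. The second hydrogen on C7 stays in place, as do the methyl and hydroxymethyl groups on C2, and the other carbon-oxygen bond of the ring stays single. The product is an open chain: C2 now bears the former H7, O4 carries a formal positive charge and a double bond to C7, and C7 carries a formal negative charge and one hydrogen. Geometries from B3LYP-D3(BJ)/def2-SVP; on them electronic energies in the gas phase, barriers from the minimum at the reactant end of the path. The barrier of this step: 82.0 kcal/mol at B3LYP/def2-SVP; 81.6 kcal/mol at B3LYP-D3(BJ)/def2-SVP; the move, -0.4 kcal/mol. The class's own record, 223 steps computed alike: a median move of -0.3 kcal/mol, eight of ten from -0.6 kcal/mol to +0.2 kcal/mol: this step lies inside that span. Between B3LYP/def2-SVP and B3LYP-D3(BJ)/def2-SVP the class's median move is small, -0.3 kcal/mol: on a next step of this class computed alike it is the allowance that counts: 0.5 kcal/mol around the barrier at B3LYP/def2-SVP with the median added, as in eight of ten or more of these steps. On this step itself 82.0 kcal/mol with the median added gives 81.7 kcal/mol, 0.1 kcal/mol from the 81.6 kcal/mol at B3LYP-D3(BJ)/def2-SVP: within that allowance; with nothing added the two barriers lie 0.4 kcal/mol apart; this step is itself among the 223 steps counted.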